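`CC(C)O/[CH:2]=[CH:9]\[CH2:8][O:6][C:3]#[N:7]>>CC(C)O[C@@H:2]([CH:9]=[CH2:8])[N:7]=[C:3]=[O:6]`

`O=C/[CH:2]=[CH:9]\[CH2:8][O:6][C:3]#[N:7]>>O=C[C@H:2]([N:7]=[C:3]=[O:6])[CH:9]=[CH2:8]`

Each of the two reactions drawn here, read from left to right, is a [3,3]-sigmatropic rearrangement of an allylic cyanate or thiocyanate to an isocyanate or isothiocyanate.

The two structures differ in one group, the one on C2: the isopropoxy member carries an isopropoxy group there, bound to C2 through its oxygen, and the formyl member carries a formyl group, bound to C2 through its carbon. The rest of the two reactants is drawn alike. C2 is joined by a double bond to C9, and C9 by a single bond to C8, a methylene carbon. C8 bears the cyanate group: O6 is bonded to C8 and to C3, and C3 is triply bonded to N7. In both members the new bond N7-C2 forms and O6-C8 breaks. C3-O6 and C8-C9 each rise to a double bond, C9-C2 drops to a single bond, and N7-C3, drawn triple in the reactant, is drawn double in the product. At the transition state the reacting atoms form a ring of six atoms: C2, C9, C8, O6, C3 and N7. The changed group therefore stands directly on a reacting atom, the one that gains the bond to N7. Each product is an isocyanate, bound through N7 to C2, and C2 also bears a vinyl group made up of C9 and C8, together with the isopropoxy or the formyl group.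

The barriers are told in electronic energy, in the gas phase; one set of geometries, from B3LYP-D3(BJ)/def2-SVP, serves both levels; at 1.0 kcal/mol or less a gap counts as too close to call; for either member a barrier is the height above the reactant at its lowest located minimum.

At M06-2X/def2-TZVP the barrier is 15.5 kcal/mol for the isopropoxy member and 24.0 kcal/mol for the formyl member: the isopropoxy member has the lower one, by 8.5 kcal/mol.

The isopropoxy member comes to a barrier of 13.1 kcal/mol at ωB97M-V/def2-TZVP, the formyl member to one of 21.0 kcal/mol; the isopropoxy member's is the lower by 7.9 kcal/mol.

The barriers move by -2.4 kcal/mol for the isopropoxy member and by -3.0 kcal/mol for the formyl member between M06-2X/def2-TZVP and ωB97M-V/def2-TZVP; the gap between the two, counted as the formyl member's barrier less the isopropoxy member's, changes from +8.5 kcal/mol to +7.9 kcal/mol, by 0.6 kcal/mol.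

Among 206 counted pairs that 148 reactions of the class form, by size, the median move is 2.4 kcal/mol for a barrier and 0.2 kcal/mol for a gap, and eight gaps of ten move by 0.3 kcal/mol or less; 139 of the pairs have a gap that is called at M06-2X/def2-TZVP: at ωB97M-V/def2-TZVP the order is kept in 134 of these, turned round in none and too close to call in 5; this pair is one of those counted.

With a further pair of the class in view, the estimate of the gap at ωB97M-V/def2-TZVP is the gap at M06-2X/def2-TZVP, to within 0.3 kcal/mol in eight cases of ten; a single barrier is another matter: its median move, 2.4 kcal/mol, is at least twice the gap's, 0.2 kcal/mol; these numbers leave aside how near either level comes to the truth.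

With 0.6 kcal/mol, the move of this pair's gap lies beyond the 0.3 kcal/mol that eight of ten keep; the pair's order holds: the isopropoxy member has the lower barrier at M06-2X/def2-TZVP and at ωB97M-V/def2-TZVP.

How often such an estimate holds was counted on some computed cases of the class; for further cases it may hold less often.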